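`[H]/[N:3]=[C:2](\C)[CH2:9][CH:5](C)[NH:4]C`

Three methyl groups sit on the reacting atoms C2, C5 and N4 of this step, drawn as `[H]/[N:3]=[C:2](\C)[CH2:9][CH:5](C)[NH:4]C>>C[C:2]([NH2:3])=[CH2:9].C/[N:4]=[CH:5]/C`. A hydrogen-nitrogen bond forms, a carbon-carbon bond breaks, a hydrogen-nitrogen bond breaks, a carbon-carbon single bond becomes a double bond, a carbon-nitrogen single bond becomes a double bond and a carbon-nitrogen double bond becomes a single bond: this step and the other members of its class, steps that start from one molecule, taken from a public data set and computed anew, share this pattern of bonds. Of a structure only the changing bonds, and which of them have an atom in common, decide on membership; 10 non-hydrogen atoms is the largest member's size.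

The starting material is an open chain with an imine at one end and a secondary amine at the other. N3 carries one hydrogen and a double bond to C2. The methylene carbon C9 links C2 to C5, and C5 carries one hydrogen besides its bond to N4. The amine nitrogen N4 carries H4, the hydrogen that travels. In this step H4 passes from one nitrogen to the other: the N4-H4 bond breaks and the N3-H4 bond forms. The C5-C9 bond breaks, and the chain comes apart into two molecules. C2-C9 rises to a double bond, C2-N3 drops to a single bond, and C5-N4 rises to a double bond. At the saddle point the reacting atoms N3, C2, C9, C5, N4 and H4 form a ring of six atoms. One product, `[CH2:9]=[C:2](C)[NH2:3]`, is an enamine: N3 is now an amino group with two hydrogens, and C9 is a methylene end. The other, `C/[CH:5]=[N:4]/C`, is an imine whose nitrogen N4 bears no hydrogen.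

Electronic energies in the gas phase, barriers from the minimum at the reactant end of the path; both levels on geometries from B3LYP-D3(BJ)/def2-SVP. This step's barrier is 38.0 kcal/mol at B3LYP/def2-SVP and 36.4 kcal/mol at B3LYP-D3(BJ)/def2-SVP: it moves by -1.6 kcal/mol. Of its class 46 steps are computed alike: for them that move has a median of -0.7 kcal/mol, and eight of ten lie between -1.4 kcal/mol and -0.2 kcal/mol: this step lies under the lower end of that span. Take the barrier at B3LYP/def2-SVP of a next step computed alike and add the median of its class; the barrier at B3LYP-D3(BJ)/def2-SVP should lie within 0.7 kcal/mol of that: of the steps counted, eight of ten or more bear that out. With nothing added this step's barriers at B3LYP/def2-SVP and at B3LYP-D3(BJ)/def2-SVP lie 1.6 kcal/mol apart; the sum with the median, 37.3 kcal/mol, is 0.9 kcal/mol off, outside the allowance. This step is itself among the 46 steps counted.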